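`O=C1CC[N+:9](=[CH2:7])[N-:3]1.CO/[CH:5]=[CH:8]/C>>CO[C@H:5]1[N:3]2C(=O)CC[N:9]2[CH2:7][C@@H:8]1C`

`O=C1CC[N+:9](=[CH2:7])[N-:3]1.C/[CH:8]=[CH:5]/C>>C[C@H:8]1[CH2:7][N:9]2CCC(=O)[N:3]2[C@@H:5]1C`

The two reactions drawn here belong to one class: read from left to right, each is a 1,3-dipolar cycloaddition of an azomethine imine to an alkene.

The single change between the two structures lies on C5 of the alkene: the methoxy member has a methoxy group there, the methyl member a methyl group. C5 is one of the two alkene carbons and gains a bond in the cycloaddition, which places the varied group directly on a reacting atom. The other alkene carbon, C8, carries a methyl group in each member, and each of the two carbons also carries one hydrogen.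

The azomethine imine is common to both reactions. It is a five-membered ring holding a carbonyl group, two methylene groups and two adjacent nitrogen atoms. N9 bears the formal positive charge and a double bond to the exocyclic methylene carbon C7; N3 bears the formal negative charge and is bonded to the carbonyl carbon.

In both reactions two bonds form: C7-C8 and N3-C5. No bond breaks as drawn: C7-N9 drops to a single bond, and C8-C5 drops to a single bond. Each product is a bicycle of two five-membered rings that share a nitrogen-nitrogen bond. Its new ring runs through N3, C5, C8, C7 and N9, with C5 and C8 drawn as stereocentres.

Two barriers that lie 1.0 kcal/mol or less apart count as too close to call; the level and the medium stay the same throughout: B3LYP-D3(BJ)/def2-SVP, in the gas phase; both kinds of energy are computed on one set of geometries, optimised at B3LYP-D3(BJ)/def2-SVP, with the harmonic frequencies from there; both members' barriers are counted from the separated molecules; a zero-point-corrected energy holds the electronic energy and the zero-point energy of the harmonic vibrations. Where a member can go endo or exo, its exo transition state is the one taken; the endo paths are not compared here. Endo and exo go by the alkene's methyl group here, and not by the group that is varied.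

For the methoxy member the barrier in electronic energy is 4.5 kcal/mol, for the methyl member it is 6.9 kcal/mol; the methoxy member's is the lower by 2.4 kcal/mol.

In the zero-point-corrected energy the barrier is 5.8 kcal/mol for the methoxy member and 8.8 kcal/mol for the methyl member: the two lie 3.0 kcal/mol apart, and the methoxy member has the lower barrier.

From electronic energy to the zero-point-corrected energy the methoxy member's barrier moves by +1.3 kcal/mol and the methyl member's by +1.9 kcal/mol; the methyl member's barrier less the methoxy member's makes a gap of +2.4 kcal/mol before the change and of +3.0 kcal/mol after, a move of 0.6 kcal/mol.

With 105 pairs of 134 reactions of this class counted, barriers move by 1.6 kcal/mol in the median, gaps by 0.2 kcal/mol, each taken without its sign; in eight of ten pairs the gap moves by 0.5 kcal/mol at most; of the 79 pairs with a called gap in electronic energy the order is the same in the zero-point-corrected energy for 79, the other way round for none and too close to call for none; this pair is one of those counted.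

Turning to a further pair of the class, the gap in electronic energy stands for the gap in the zero-point-corrected energy, give or take 0.5 kcal/mol in eight cases of ten; against a gap's 0.2 kcal/mol, a barrier's own median move is 1.6 kcal/mol: twice as much or more; what is counted is what the change of the kind of energy does to a pair's gap, not the error of the harmonic treatment.

For this pair the gap's move is 0.6 kcal/mol: beyond the 0.5 kcal/mol that covers eight cases of ten; the pair's order holds: the methoxy member has the lower barrier in electronic energy and in the zero-point-corrected energy.

How often such an estimate holds was counted on some computed cases of the class; for further cases it may hold less often.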